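Which bonds change in `CC(C)[C:9](C)=[O+:7][BH-:5](C)C>>CC(C)[C@@H:9](C)[O:7][B:5](C)C`, and what do its two structures look like?

One bond has to be made and one broken: H5-C9 forms and B5-H5 breaks. The step drawn here, read from left to right, is a hydride shift from boron to carbon in the Lewis adduct of a borane and a carbonyl compound. On the left stands `C[BH-:5](C)[O+:7]=[C:9](C)C(C)C`, a single molecule with two formal charges. B5 is negative and carries two methyl groups, H5 and O7, while O7 is positive and double-bonded to C9. C9 bears a methyl group and an isopropyl group, and it has no hydrogen. On the right stands `C[B:5](C)[O:7][C@H:9](C)C(C)C`, a neutral molecule. Here B5 has three neighbours, two methyl groups and O7, and O7 links B5 to C9. C9-O7 drops to a single bond. C9 has four different substituents, the former H5, O7, a methyl group and an isopropyl group, and the product is drawn with one configuration at this stereocentre.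

Both levels are run on one set of geometries, from B3LYP-D3(BJ)/def2-SVP; the comparison is of electronic energies in the gas phase; reaction energies are differences between the reactant and the product, each at its lowest located minimum. From M06-2X/def2-TZVP to ωB97M-V/def2-TZVP this step's reaction energy goes from -42.0 kcal/mol to -40.0 kcal/mol, a shift of +2.0 kcal/mol. Within the class, over 253 counted steps, the median shift is +2.2 kcal/mol and eight of ten fall between +1.8 kcal/mol and +2.6 kcal/mol; this step is among those counted and lies inside that span. With a further step of this class in hand, add 2.2 kcal/mol to its reaction energy at M06-2X/def2-TZVP to estimate the one at ωB97M-V/def2-TZVP, give or take 0.4 kcal/mol (how far that span reaches from its median); the margin is on the shift between the two levels alone, not on how accurate either level is. For this step the rule yields -42.0 kcal/mol plus 2.2 kcal/mol, that is -39.8 kcal/mol, against -40.0 kcal/mol at ωB97M-V/def2-TZVP; the difference, 0.2 kcal/mol, is inside the margin.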